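The reactant `C[CH2:9][CH2:4][N+:6](C)(C)[CH-:3]c1ccoc1` carries a formal positive charge on N6 and a formal negative charge on the neighbouring C3. N6 bears two methyl groups besides C3 and C4. C3 bears a furan ring and one hydrogen. C4 is the methylene end of a propyl chain; the next carbon along that chain, C9, bears H9, a second hydrogen and the terminal methyl group.

Drawn in full, the reaction is `C[CH2:9][CH2:4][N+:6](C)(C)[CH-:3]c1ccoc1>>C[CH:9]=[CH2:4].C[N:6](C)[CH2:3]c1ccoc1`. On the right stand two neutral molecules, an alkene and an amine that keeps the furan ring on C3. H9-C3 forms. H9-C9 breaks, C4-N6 breaks, and C9-C4 rises to a double bond. As drawn, from left to right, this step is an alpha',beta elimination of a free ammonium ylide over five centres, the ylide carbon taking the beta hydrogen, giving an alkene and a tertiary amine.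

The barrier of this saddle point can be quoted as several numbers, each correct for its own setting. From which minimum is the climb counted? What becomes of the number when the energy is taken at other levels on the same geometries? What does a continuum solvent do to it? And where does the step lead?

For the energies, the level is ωB97M-V/def2-TZVP//B3LYP-D3(BJ)/def2-SVP in the gas phase, the energies are given in electronic energy and a barrier is counted from the reactant at its lowest located minimum, unless something else is named. The step has a barrier of 16.3 kcal/mol at ωB97M-V/def2-TZVP//B3LYP-D3(BJ)/def2-SVP in the gas phase, in electronic energy, above the reactant at its lowest located minimum.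

The path ends on the reactant side in a minimum of its own, and this minimum is a second starting point. From it the step has a barrier of 15.8 kcal/mol at ωB97M-V/def2-TZVP//B3LYP-D3(BJ)/def2-SVP in the gas phase, in electronic energy, above the minimum at the reactant end of the path.

Now the level of theory, with the structures held fixed. In the calculation, one set of structures, the saddle point and the minima on both sides as optimised at B3LYP-D3(BJ)/def2-SVP, gives a barrier in electronic energy above the reactant at its lowest located minimum in the gas phase of 8.0 kcal/mol at B3LYP-D3(BJ)/def2-SVP, 8.4 kcal/mol at B3LYP-D3(BJ)/6-31G(d), 15.3 kcal/mol at M06-2X/6-311+G(d,p), 15.5 kcal/mol at M06-2X/def2-TZVP and 16.3 kcal/mol at ωB97M-V/def2-TZVP. The geometry's own level then serves as the reference for three comparisons. Set against B3LYP-D3(BJ)/def2-SVP, B3LYP-D3(BJ)/6-31G(d)//B3LYP-D3(BJ)/def2-SVP moves the barrier, counted from the reactant at its lowest located minimum, by 0.4 kcal/mol: the two values count as about the same; both barriers are in electronic energy in the gas phase. Next, set against B3LYP-D3(BJ)/def2-SVP, M06-2X/6-311+G(d,p)//B3LYP-D3(BJ)/def2-SVP raises the barrier, counted from the reactant at its lowest located minimum, by 7.3 kcal/mol; both barriers are in electronic energy in the gas phase. The third comparison is this: set against B3LYP-D3(BJ)/def2-SVP, M06-2X/def2-TZVP//B3LYP-D3(BJ)/def2-SVP raises the barrier, counted from the reactant at its lowest located minimum, by 7.5 kcal/mol; both barriers are in electronic energy in the gas phase.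

Two continuum models enter for each of two solvents. At B3LYP-D3(BJ)/def2-SVP, in electronic energy, a conductor-like polarizable continuum model of toluene in place of the gas phase raises the barrier, counted from the reactant at its lowest located minimum, by 2.7 kcal/mol; at B3LYP-D3(BJ)/def2-SVP, in electronic energy, the SMD (solvation model based on density) continuum model of toluene in place of the gas phase raises the barrier, counted from the reactant at its lowest located minimum, by 3.1 kcal/mol. At B3LYP-D3(BJ)/def2-SVP, in electronic energy, a conductor-like polarizable continuum model of acetonitrile in place of the gas phase raises the barrier, counted from the reactant at its lowest located minimum, by 4.9 kcal/mol; at B3LYP-D3(BJ)/def2-SVP, in electronic energy, the SMD (solvation model based on density) continuum model of acetonitrile in place of the gas phase raises the barrier, counted from the reactant at its lowest located minimum, by 6.3 kcal/mol.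

The step has a reaction energy of -37.4 kcal/mol at ωB97M-V/def2-TZVP//B3LYP-D3(BJ)/def2-SVP in the gas phase, in electronic energy, between the minima at the two ends of the path. The path has a reaction energy of -39.2 kcal/mol at B3LYP-D3(BJ)/def2-SVP in the gas phase, in electronic energy, between the minima at the two ends of the path.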